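On both sides of this step the atoms, the bonds and the drawing stay the same: `[O:10]=[c:9]1[n:7]([c:3]2[cH:6]c(c(cc2c(=O)n1O)F)N1CCCC1)-[c:8]1[c:1](cc(c[cH:5]1)F)[F:2]`. You asked what it costs to swing the difluorophenyl ring past the fused ring system, and the place to look is N7-C8, the bond from the ring nitrogen to that benzene ring. What happens here is the passage of two joined aromatic rings through one plane. The fused pair of six-membered rings carries the pyrrolidine, a hydroxyl on nitrogen and carbonyl groups. Both geometries and energies stem from OrbMol v2 (a neural network potential). Of the four atoms beside the axis, C3 belongs to a fused ring, C9 bears a carbonyl oxygen, C1 bears a fluorine and C5 bears a hydrogen.

A forecaster looked only at the drawing and the motion. It reasoned that the rings began almost square to each other, since the nitrogen lone pair was already committed to the carbonyl and the fused ring, leaving little conjugation to reward flattening while both ortho contacts rewarded twisting. It allowed the mismatch between fluorine and hydrogen to tilt the ring somewhat away from square. It judged the requested passage the harder one, with F2 pressed against O10 and lone-pair and dipole repulsion added to plain contact, while H5 met H6 at the same moment. It granted some relief from splayed exocyclic bonds, a bent carbonyl and gentle puckering, and it noted that fluorine was too small to lock the axis. Even so, it added a substantial electrostatic penalty to the barrier it assigned an unsubstituted phenyl analogue, and it dismissed the distant fluorine, the pyrrolidine and the hydroxyl group as minor.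

Here is what the calculation found, walking the ring from the outset to the finish. The twist of one ring against the other moves from about 80° through 10° at the top to about 85°. On the twist at the start the forecaster said 82°, which is about 2° too wide. In the flat form C3 lines up with C5, and C9 with C1. Those are the pairs to watch at the top. Where C3 passes C5, the nearest approach is H6···H5 at 2.25 Å. Where C9 passes C1, the nearest approach is O10···F2 at 2.48 Å. The frame around them is worth a look as well. N7-C8 stays at 1.43 Å throughout. At the top the angle C3-N7-C8 comes to 120°; it is 121° at the outset and 121° at the finish. The torsion C3-N7-C8-C1 is -172° at the top.

With the path laid out, we can turn to energies. Values are gas-phase electronic energy, measured from the starting minimum, except where stated. To answer you, then, the ring pays a barrier of 24.4 kcal/mol in electronic energy to cross. The path began from one starting conformer. The guess for the barrier in electronic energy, 20.0 kcal/mol, proved 4.4 kcal/mol too low. The figure to carry away alongside it is 25.0 kcal/mol as the free energy of activation at 298 K (low modes after Grimme). Now compare the two sides of the step, where this answer began. End minus start is 0.1 kcal/mol in electronic energy, too little to call one the lower. In free energy at 298 K, the end minus the start is -0.1 kcal/mol. One caution concerns the source of these figures. The potential imitates ωB97M-V/def2-TZVPD. One last boundary applies to this answer. A second flat form, C3 beside C1, was left out.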